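`Fc1c(F)c(F)c([C:6]#[CH:3])c(F)c1F.C[B:5](Cl)[Cl:4]`

Start with the alkyne and you see two unlike ends: C6 carries a benzene ring with five fluorine atoms, and C3 carries one hydrogen. Its partner is a boron atom, B5, with a methyl group and two chlorine atoms, one of them labelled Cl4. Here is the step as drawn: `Fc1c(F)c(F)c([C:6]#[CH:3])c(F)c1F.C[B:5](Cl)[Cl:4]>>C[B:5](Cl)/[CH:3]=[C:6](/c1c(F)c(F)c(F)c(F)c1F)[Cl:4]`. As drawn, from left to right, this step is a haloboration of an alkyne, boron and the halogen adding to one side over four centres.

What changes? C3-B5 forms and C6-Cl4 forms, while B5-Cl4 breaks. In the product, C3 holds B5, C6 holds Cl4, and the methyl group and the other chlorine stay on boron. C3-C6, triple in the alkyne, is double in the product. So how high is the saddle point between these two sides? And when you quote "the barrier", which number do you mean?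

Fix the convention now: unless something else is named, barriers are counted from the separated molecules and given in electronic energy, in the gas phase, at ωB97M-V/def2-TZVP//B3LYP-D3(BJ)/def2-SVP. On that count the calculation gives a barrier of 16.7 kcal/mol above the separated molecules, in electronic energy at ωB97M-V/def2-TZVP//B3LYP-D3(BJ)/def2-SVP in the gas phase. Bring in the zero-point energy and you have a barrier of 17.6 kcal/mol above the separated molecules, in electronic energy with zero-point energy at ωB97M-V/def2-TZVP//B3LYP-D3(BJ)/def2-SVP in the gas phase. And the shift? The barrier, counted from the separated molecules, moves by 0.9 kcal/mol when electronic energy with zero-point energy takes the place of electronic energy at B3LYP-D3(BJ)/def2-SVP in the gas phase: the two values count as about the same. Go on to enthalpy, and the calculation arrives at a barrier of 17.2 kcal/mol above the separated molecules, in enthalpy at ωB97M-V/def2-TZVP//B3LYP-D3(BJ)/def2-SVP in the gas phase. The barrier, counted from the separated molecules, moves by 0.5 kcal/mol when enthalpy takes the place of electronic energy at B3LYP-D3(BJ)/def2-SVP in the gas phase: the two values count as about the same.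

What about free energy? The free energy of activation is the difference in Gibbs free energy between the saddle point and the separated molecules, at a chosen temperature and standard state. The harmonic treatment gives you a barrier of 30.0 kcal/mol above the separated molecules, in free energy (harmonic, 1 atm) at ωB97M-V/def2-TZVP//B3LYP-D3(BJ)/def2-SVP in the gas phase. The barrier, counted from the separated molecules, rises by 13.3 kcal/mol when free energy (harmonic, 1 atm) takes the place of electronic energy at B3LYP-D3(BJ)/def2-SVP in the gas phase.

What do the low modes do? Treated after Grimme, they bring you to a barrier of 31.3 kcal/mol above the separated molecules, in free energy (low modes after Grimme, 1 atm) at ωB97M-V/def2-TZVP//B3LYP-D3(BJ)/def2-SVP in the gas phase. And the standard state? Change it, and the harmonic treatment gives a barrier of 28.1 kcal/mol above the separated molecules, in free energy (harmonic, 1 M) at ωB97M-V/def2-TZVP//B3LYP-D3(BJ)/def2-SVP in the gas phase. With the low modes treated after Grimme, the same standard state gives a barrier of 29.4 kcal/mol above the separated molecules, in free energy (low modes after Grimme, 1 M) at ωB97M-V/def2-TZVP//B3LYP-D3(BJ)/def2-SVP in the gas phase.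

Where does the step lead? The step ends with a reaction energy of -8.6 kcal/mol between the minima at the two ends of the path, in electronic energy at ωB97M-V/def2-TZVP//B3LYP-D3(BJ)/def2-SVP in the gas phase. The calculation also reports a reaction energy of -8.4 kcal/mol between the minima at the two ends of the path, in electronic energy at B3LYP-D3(BJ)/def2-SVP in the gas phase.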